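`CC(C)[C:9]#[CH:5].Cl[B:7](Cl)[Cl:1]`

In the alkyne, C9 carries an isopropyl group and C5, the terminal carbon, carries one hydrogen. These two carbons are the ends of the triple bond. In boron trichloride, B7 carries three chlorines, and Cl1 is one of them. The reaction as drawn is `CC(C)[C:9]#[CH:5].Cl[B:7](Cl)[Cl:1]>>CC(C)/[C:9](=[CH:5]/[B:7](Cl)Cl)[Cl:1]`. The step drawn here, read from left to right, is a haloboration of an alkyne, boron and the halogen adding to one side over four centres. Boron goes to the terminal carbon, where C5-B7 forms. The chlorine comes from boron: B7-Cl1 breaks and C9-Cl1 forms. The triple bond C5-C9 is drawn as a double bond on the right-hand side. In the product, C5 bears its hydrogen and a dichloroboryl group, and C9 bears Cl1 and the isopropyl group. Geometries from B3LYP-D3(BJ)/def2-SVP; on them electronic energies in the gas phase, barriers from the separated molecules. At B3LYP-D3(BJ)/def2-SVP this step's barrier is 6.9 kcal/mol, at ωB97M-V/def2-TZVP 10.9 kcal/mol: a move by +4.0 kcal/mol. Eight of ten of the 53 steps of its class computed alike show a move between +2.6 kcal/mol and +4.9 kcal/mol, with a median of +4.2 kcal/mol: this step lies inside that span. For a next step of this class computed alike: add the class's median to the barrier at B3LYP-D3(BJ)/def2-SVP and allow for 1.6 kcal/mol: in eight of ten or more of these steps the sum lay that near the barrier at ωB97M-V/def2-TZVP. Two distances for this step: 4.0 kcal/mol between its barriers at B3LYP-D3(BJ)/def2-SVP and at ωB97M-V/def2-TZVP as they stand, 0.2 kcal/mol once the median is added (11.1 kcal/mol): the latter is within the allowance. This step is one of the 53 steps counted.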